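A forecaster working from the drawing alone had the structures, the bonds that change, the level, the medium and the question in front of it; it had no number of the calculation. The reaction as drawn is `C[N:4]1[C:5](=[O:1])[C:2](=[O:9])[CH:7]=[C:6]1c1cccc(Cl)c1>>C/[N:4]=[C:6](\c1cccc(Cl)c1)[CH:7]=[C:2]=[O:9].[C-:5]#[O+:1]`. The step drawn here, read from left to right, is a loss of carbon monoxide from a pyrrole-2,3-dione to an imidoylketene. The reactant has a five-membered ring made of N4, C5, C2, C7 and C6. N4 bears a methyl group, C5 and C2 are carbonyl carbons bearing O1 and O9, C7 carries one hydrogen, and C6 carries the chlorophenyl ring. C7 and C6 share the ring double bond. N4-C5 and C5-C2 break, so C5 leaves with O1 as carbon monoxide, and C5-O1 rises to a triple bond. In the open chain N4-C6 rises to a double bond, C7-C6 drops to a single bond and C2-C7 rises to a double bond. C2 thereby becomes the ketene carbon joined to O9.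

The forecaster reasoned that C5-C2 would be weakened since it joined two carbonyl carbons between electron-poor centres. The forecaster argued that N4-C5 was an amide bond with partial double-bond character from the nitrogen lone pair and would resist stretching. The forecaster expected a transition state with C5-C2 already strongly elongated and N4-C5 stretched more moderately. The forecaster judged that the new double bonds would develop only as the departing fragment swung out. The forecaster reasoned that the amide bond would have to be substantially broken before the imine could form. The forecaster concluded that the transition state should be late. The forecaster reasoned that amide character would make this loss of carbon monoxide more demanding than in the oxygen analog.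

The calculation takes up the same questions in turn: the geometry of the saddle point, the bonding there, and then the energy. The saddle point carries a single imaginary frequency of 213i cm-1, and the path runs in one stage. The path starts in the intact ring with an N4-C5 distance of 1.40 Å at the reactant end of the path and a C5-C2 distance of 1.57 Å. How far apart are the breaking partners at the saddle point? The optimised structure has an N4-C5 distance of 2.08 Å at the transition state. The forecast of 1.65 Å for N4-C5 is 0.43 Å shorter than the calculated value. For the other breaking bond it has a C5-C2 distance of 2.29 Å. The forecast of 2.05 Å for C5-C2 is 0.24 Å shorter than the calculated value. As for the motion across the saddle point, of the stretching of the two breaking bonds in the imaginary mode, N4-C5 makes up 38%, and of the stretching of the two breaking bonds in the imaginary mode, C5-C2 makes up 62%.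

Distances alone leave open how much bonding remains in the ring. The bond orders are of Wiberg's kind, in the IAO basis and the charges are IAO charges, at B3LYP-D3(BJ)/def2-SVP. The bond order of N4-C5 at the transition state, 0.33, is larger than that of C5-C2, 0.23. Along the chain that stays behind, the saddle point has an N4-C6 bond order of 1.67 at the transition state, a C2-C7 bond order of 1.51 and a C7-C6 bond order of 1.15. The departing fragment has a C5-O1 bond order of 2.32, and the ketene end has a C2-O9 bond order of 2.00. N4-C5 has covered 73% of the way to its product bond order, and C5-C2 has covered 73% of the way to its product bond order. On average the two breaking bonds stand at 73% of their change in bond order, with a synchronicity of 0.99 at the transition state. The blind forecast that the transition state would be late holds: this is a late transition state.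

Charges on the reacting atoms come next. C5 passes from 0.37 e on C5 at the reactant end of the path to 0.17 e on C5 at the transition state. C2 passes from 0.30 e on C2 at the reactant end of the path to 0.44 e on C2 at the transition state. N4 passes from -0.17 e on N4 at the reactant end of the path to -0.23 e on N4 at the transition state.

The energies remain. Unless something else is named, an energy here is a free energy (low modes after Grimme, 1 M) at ωB97M-V/def2-TZVP on geometries from B3LYP-D3(BJ)/def2-SVP in the gas phase, and a barrier is counted from the reactant at its lowest located minimum. The step as drawn has a reaction energy in free energy (low modes after Grimme, 1 M) between the separate, relaxed molecules of the two sides at ωB97M-V/def2-TZVP//B3LYP-D3(BJ)/def2-SVP in the gas phase that comes to 15.6 kcal/mol. Passage over the saddle point requires a 38.6 kcal/mol barrier in free energy (low modes after Grimme, 1 M) above the reactant at its lowest located minimum at ωB97M-V/def2-TZVP//B3LYP-D3(BJ)/def2-SVP in the gas phase. The blind forecast of 33.0 kcal/mol for the barrier in free energy (low modes after Grimme, 1 M) above the reactant at its lowest located minimum at ωB97M-V/def2-TZVP//B3LYP-D3(BJ)/def2-SVP in the gas phase lies 5.6 kcal/mol under the calculated value.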